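The alkene `[CH2:6]=[C:3](C)C` carries two methyl groups on C3, while C6 is an unsubstituted methylene end. In the hydrazone `C=[N:9][N:4](C)C`, N4 bears two methyl groups and is joined by a single bond to N9, which in turn is doubly bonded to a terminal methylene carbon. The product `C=[N:9][C:3](C)(C)[CH2:6][N:4](C)C` has both nitrogens on the former alkene carbons. Between the drawn structures N4-C6 forms, N9-C3 forms and N4-N9 breaks, and C3-C6 drops to a single bond. The four reacting atoms make up a ring of four at the transition state.

From the structures alone, the forecaster reasoned that a single bond adding over a double bond in a four-centre arrangement is electronically unfavourable. It reasoned further that neither partner carries a group that would help, and a very costly climb was expected. The forecaster argued that the nitrogen-nitrogen bond would have to be largely cleaved before the new bonds could develop, so a strongly stretched N4-N9 was expected. The forecaster thought that N4 would attack the methylene end, leaving radical or cationic character on the methyl-bearing carbon. N9-C3 should therefore remain long with little bond order, and N4-N9 was expected to be the further along of these two. The barrier was pictured by the forecaster as the price of the nitrogen-nitrogen cleavage plus alkene distortion, which it thought would be only partly offset by the bonding at C6.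

The RGD1 data set reports no path followed from this saddle point at a DFT level; it assigned the saddle point to this reaction with a trained classifier. The saddle point and the energies are the set's: electronic energies at B3LYP-D3/TZVP in the gas phase, each side as the set optimised it, each molecule on its own. Ours, at B3LYP-D3(BJ)/def2-SVP on the set's geometries, are the bond orders (Wiberg, IAO basis) and the IAO charges.

The optimised saddle point has N4-C6 at 1.59 Å and N9-C3 at 2.09 Å and N4-N9 at 1.54 Å at the transition state. For the breaking bond, the forecast of 2.20 Å for N4-N9 is 0.66 Å longer than the calculated value. The forecast of 2.50 Å for N9-C3 is 0.41 Å longer than the calculated value. How far has each bond come? In terms of bond order, N4-C6 has made 79% of its change in bond order, and N9-C3 has made 40% of its change in bond order. For the nitrogen-nitrogen bond, N4-N9 has made 26% of its change in bond order. Among the changing bonds, N4-C6 is further along than N9-C3 at the transition state, and N4-C6 is further along than N4-N9 at the transition state. On the remaining pair, the blind forecast that N4-N9 would be further along than N9-C3 at the transition state has the numbers leaning against it: they put N9-C3 ahead, though not by enough on every measure for a firm call. The alkene bond shows a bond order of 1.09 for C3-C6 at the transition state. As to where the saddle point stands between the two sides, the transition state is central.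

How high is the climb? The calculation finds a barrier above the separate reactants that comes to 66.1 kcal/mol. Against this number, the blind forecast of 70.0 kcal/mol for the barrier lies 3.9 kcal/mol over the calculated value. Comparing the two sides yields a reaction energy of -24.3 kcal/mol. The way back then faces a reverse barrier of 90.3 kcal/mol above the product.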